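`N#Cc1ccc([C:3](=[CH2:6])/[CH:5]=[CH:9]\[CH3:7])cc1`

Question: how high is the barrier for moving H7 from C7 to C6 in `C=C(/C=C\C)c1ccc(C#N)cc1`, and what does the transition state look like?

The forecaster could see the two drawn structures, the list of bonds that change, the method and the medium. It could see no energy, no length and no bond order. The drawn structures say this much. In the labelled reactant `N#Cc1ccc([C:3](=[CH2:6])/[CH:5]=[CH:9]\[CH3:7])cc1` the chain runs from the methyl carbon C7 through C9, C5 and C3 to the methylene carbon C6. The ring that bears the cyano group is attached to C3. H7-C7 breaks and H7-C6 forms. C7-C9 rises to a double bond and C9-C5 drops to a single bond. C5-C3 rises to a double bond and C3-C6 drops to a single bond. The product is `C=C/C=C(\C)c1ccc(C#N)cc1`.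

The forecaster reasoned that the hydrogen would pass from one end of the chain to the other in a single cyclic reorganisation. It reasoned that the methyl group lay on the same side as the chain, so that no rotation would be needed beforehand. The forecaster thought that the aryl group would act only indirectly, since it was attached to neither carbon between which the hydrogen moves. The barrier was therefore expected to lie close to that of the plain parent hydrogen shift, with conjugation expected to take something off it. For the geometry, the forecaster pictured the hydrogen roughly midway between the two carbons, and it expected both bonds to hydrogen to be stretched beyond their normal length. The forecaster thought the product somewhat more stable, so the breaking bond should be a little shorter than the forming one. On the position of the transition state the forecaster concluded that it would be central.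

Now the calculation, beginning with geometry. The bond that breaks starts with H7-C7 at 1.10 Å at the reactant end of the path. The optimised saddle point has H7-C7 at 1.43 Å at the transition state. The forecast of 1.42 Å for H7-C7 came out 0.01 Å too short, which counts as a hit. The bond that forms is found there with H7-C6 at 1.43 Å. For this second distance, the forecast of 1.47 Å for H7-C6 came out 0.04 Å too long, which counts as a hit. Once the transfer is complete the structure shows H7-C6 at 1.10 Å at the product end of the path.

The next question is how far each bond has come, and for that a convention is needed: the charges are IAO charges and the bond orders are of Wiberg's kind, in the IAO basis, at B3LYP-D3(BJ)/def2-SVP. At the saddle point the hydrogen carries a bond order of 0.46 for H7-C7 at the transition state and a bond order of 0.47 for H7-C6. Expressed as progress, H7-C7 stands at 52% of its change in bond order, and H7-C6 stands at 49% of its change in bond order. Along the carbon chain the analysis finds a bond order of 1.37 for C7-C9, a bond order of 1.49 for C9-C5 and a bond order of 1.38 for C5-C3. The remaining bond of the chain has a bond order of 1.34 for C3-C6. Over all changing bonds this amounts to a synchronicity of 0.97 at the transition state. The path runs in one stage. As to where the saddle point lies on that path, the blind forecast that the transition state would be central holds: this is a central transition state.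

Last comes the energy, and here too a convention applies: what follows is free energy (harmonic, 1 M) at ωB97X-D/def2-SVP on geometries from B3LYP-D3(BJ)/def2-SVP in the gas phase wherever nothing else is named, with each barrier counted from the minimum at the reactant end of the path. Between the two ends the calculation gives a reaction energy in free energy (harmonic, 1 M) between the minima at the two ends of the path at ωB97X-D/def2-SVP//B3LYP-D3(BJ)/def2-SVP in the gas phase that comes to 0.9 kcal/mol. The climb to the saddle point comes out as a 33.7 kcal/mol barrier in free energy (harmonic, 1 M) above the minimum at the reactant end of the path at ωB97X-D/def2-SVP//B3LYP-D3(BJ)/def2-SVP in the gas phase. The blind forecast of 35.0 kcal/mol for the barrier in free energy (harmonic, 1 M) above the minimum at the reactant end of the path at ωB97X-D/def2-SVP//B3LYP-D3(BJ)/def2-SVP in the gas phase came out 1.3 kcal/mol too high, which counts as a hit.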